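`COC(=O)C[N+:2](=[CH2:1])[O-:6].C1[CH:4]=[CH:5]1`

Student: When this nitrone meets cyclopropene, what actually happens to the bonds along the way, and how high is the climb?

Start with the bonds themselves. C1-C4 forms and O6-C5 forms; these are the only two new bonds. No bond is drawn as broken outright. C1-N2 drops to a single bond, and C4-C5 drops to a single bond as well. Now the molecules. One reactant is `COC(=O)C[N+:2](=[CH2:1])[O-:6]`. Its methylene carbon C1 is doubly bonded to N2, N2 carries the positive formal charge, and O6 on N2 carries the negative one. The other substituent on N2 is a methylene group that leads to a methyl ester. The second reactant is `C1[CH:4]=[CH:5]1`, a three-membered ring whose double bond is C4-C5. The product is `COC(=O)C[N:2]1[CH2:1][C@H:4]2C[C@H:5]2[O:6]1`. In it a five-membered ring holds O6, N2, C1, C4 and C5, and the three-membered ring is still there, sharing the C4-C5 edge. At the transition state the reacting atoms form a ring of five atoms, and the arrangement is endo.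

That leaves several questions open. Where on the path does the transition state lie? How far have the two new bonds come there, one measured against the other? Do the bonds change in one go, or is there a pause? And how high is the barrier?

Two conventions are needed. For the bonds, by bond order is meant the Wiberg bond order in the IAO basis, by charge the IAO charge. For the energies, unless something else is named, an energy here is an electronic energy at B3LYP-D3(BJ)/def2-SVP in the gas phase, and a barrier is counted from the complex of the two partners.

Walk from the reactant end and watch the two gaps, from C1 to C4 and from O6 to C5. The place to stop is the top of the profile, and the transition state comes at 35% of the stretch of the path in which the bonds change. Look at both gaps there: 35% into the stretch of the path in which the bonds change, the electronic energy at B3LYP-D3(BJ)/def2-SVP in the gas phase stands at 6.2 kcal/mol above the complex of the two partners; C1-C4 is 2.29 Å long (bond order 0.30), O6-C5 is 2.23 Å long (0.26). On the comparison of the two new bonds, C1-C4 and O6-C5 are about equally far along at the transition state. As for the position of this point, judged by how far the bond changes have come, the transition state is early.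

The height of the climb is then a barrier of 6.2 kcal/mol in electronic energy above the complex of the two partners at B3LYP-D3(BJ)/def2-SVP in the gas phase. A second energy evaluation on the same geometries yields a barrier of 8.9 kcal/mol in electronic energy above the complex of the two partners at ωB97M-V/def2-TZVP//B3LYP-D3(BJ)/def2-SVP in the gas phase.

Is there any pause beyond the top? The computed profile answers plainly: along the path the bonds change in one stage.

What remains is the product end, where the five-membered ring is closed. Look once again at the same two distances and at the energy: 99% into the stretch of the path in which the bonds change, the electronic energy at B3LYP-D3(BJ)/def2-SVP in the gas phase stands at 41.6 kcal/mol below the complex of the two partners; C1-C4 is 1.56 Å long (bond order 0.96), O6-C5 is 1.54 Å long (0.90).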